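`C[CH2:6][CH2:3][O:7]C(=O)NO`

Three atoms, C3, H3 and C6, make up the ring in which the bonds change at the saddle point. What has to happen inside that ring? Start from the reactant `C[CH2:6][CH2:3][O:7]C(=O)NO`. C3 is the carbon bound to O7, and it carries both H3 and the ethyl carbon C6. On the product side stand `[H]/[C-:3]=[O+:7]/C(=O)NO` and ethane, `C[CH3:6]`. Reading one side against the other, C3-C6 breaks, C3-H3 breaks, and C6-H3 forms. H3 passes from C3 to its neighbour C6, and the ethyl group leaves as ethane. C3 is left with one hydrogen and with O7, and the drawing puts a formal negative charge on C3 and a formal positive charge on O7.

Before any height is quoted, a sceptic asks what kind of number it is and from where it is counted. The convention is this: what follows is electronic energy at B3LYP-D3(BJ)/def2-SVP in the gas phase wherever nothing else is named, with each barrier counted from the minimum at the reactant end of the path. The saddle point and the minima on both sides were optimised at B3LYP-D3(BJ)/def2-SVP, and every other level enters as a single point on those geometries.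

That leaves three questions open. What does the dispersion term do to the barrier? What does the move to M06-2X/def2-TZVP do to it? And how high does the barrier then stand at each level?

On the dispersion question the calculation gives a plain reply: at B3LYP-D3(BJ)/def2-SVP, in electronic energy, the D3(BJ) dispersion term moves the barrier, counted from the minimum at the reactant end of the path, by 0.8 kcal/mol, which counts as about the same.

For the other change of level, the calculation finds that going from B3LYP-D3(BJ)/def2-SVP to M06-2X/def2-TZVP//B3LYP-D3(BJ)/def2-SVP, in electronic energy in the gas phase, raises the barrier, counted from the minimum at the reactant end of the path, by 5.4 kcal/mol.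

Now the heights themselves, in the same order of levels. According to the calculation, the barrier in electronic energy above the minimum at the reactant end of the path in the gas phase, always with the saddle point and the minima on both sides as optimised at B3LYP-D3(BJ)/def2-SVP, comes to 82.3 kcal/mol at B3LYP-D3(BJ)/def2-SVP, 83.1 kcal/mol at B3LYP/def2-SVP and 87.8 kcal/mol at M06-2X/def2-TZVP.

One thing is still unasked: where do the products lie relative to the reactant? At the geometry's own level the calculation gives a reaction energy of 71.3 kcal/mol in electronic energy between the minima at the two ends of the path at B3LYP-D3(BJ)/def2-SVP in the gas phase. With the dispersion term left out it gives a reaction energy of 70.4 kcal/mol in electronic energy between the minima at the two ends of the path at B3LYP/def2-SVP//B3LYP-D3(BJ)/def2-SVP in the gas phase. The third level yields a reaction energy of 75.0 kcal/mol in electronic energy between the minima at the two ends of the path at M06-2X/def2-TZVP//B3LYP-D3(BJ)/def2-SVP in the gas phase.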